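`O=[S:2]1(=O)[CH2:6][C:5](c2cccc(Cl)c2)=[C:4](C(F)(F)F)[CH2:9]1>>O=[S:2]=O.FC(F)(F)[C:4]([C:5](c1cccc(Cl)c1)=[CH2:6])=[CH2:9]`

`O=[S:2]1(=O)[CH2:6][C:5](OC(F)(F)F)=[C:4](C(F)(F)F)[CH2:9]1>>O=[S:2]=O.FC(F)(F)O[C:5](=[CH2:6])[C:4](C(F)(F)F)=[CH2:9]`

Each of the two reactions drawn here, read from left to right, is a cheletropic loss of sulfur dioxide from a 3-sulfolene to a diene.

The ring and its reacting atoms are common to the 3-chlorophenyl member and the trifluoromethoxy member. Each reactant is a five-membered ring of S2, C6, C5, C4 and C9, in which sulfur S2 carries two oxygen atoms and is bonded to the two methylene carbons C6 and C9. C5 and C4 are joined by the ring's double bond, and C4 carries a trifluoromethyl group in both reactants. In each reaction C6-S2 and C9-S2 break, and no bond forms between atoms that were apart in the reactant. C6-C5 rises to a double bond, C4-C9 rises to a double bond, and C5-C4 drops to a single bond. The one group that is changed stands on C5. In the 3-chlorophenyl member a benzene ring is attached to C5 through one ring carbon, with chlorine at the meta position to that carbon; in the trifluoromethoxy member an oxygen atom is attached to C5 and carries a trifluoromethyl group of its own. C5 is an end of C6-C5 and of C5-C4, and it is next to C6, an end of the breaking bond C6-S2; the group itself holds no bond that breaks. The products of each reaction are sulfur dioxide, which keeps S2 and its two oxygen atoms, and an open-chain diene in which the methylene ends C6 and C9 flank the chain C5-C4. That diene bears the changed group on C5 and the trifluoromethyl group on C4.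

Two barriers that lie 1.0 kcal/mol or less apart count as too close to call; each structure is the one optimised in the gas phase, with the solvent model added by a single-point calculation; all barriers here are electronic energies from one level, B3LYP-D3(BJ)/def2-SVP; a barrier means, for both members, the height above the reactant at its lowest located minimum. In the gas phase the calculation gives 20.0 kcal/mol for the 3-chlorophenyl member and 19.6 kcal/mol for the trifluoromethoxy member, a gap of 0.4 kcal/mol: too close to call. The 3-chlorophenyl member comes to a barrier of 21.8 kcal/mol in a conductor-like polarizable continuum model of acetonitrile, the trifluoromethoxy member to one of 20.5 kcal/mol; the gap is 1.3 kcal/mol, and the lower barrier is the trifluoromethoxy member's. Between the gas phase and the conductor-like model of acetonitrile the two barriers move by +1.8 kcal/mol (the 3-chlorophenyl member) and +0.9 kcal/mol (the trifluoromethoxy member): the gap (the trifluoromethoxy member's barrier less the 3-chlorophenyl member's) goes from -0.4 kcal/mol to -1.3 kcal/mol and so moves by 0.9 kcal/mol. Across 397 counted pairs of 293 reactions in this class, the same change of medium moves a barrier by 0.9 kcal/mol in the median and a pair's gap by 0.7 kcal/mol, sizes without sign; eight of ten gaps move by 1.5 kcal/mol or less; the order that is called in the gas phase, in 225 pairs, stands in the conductor-like model of acetonitrile in 173, is turned round in 1 and is too close to call in 51; the count takes in this pair too. Where a further pair of the class comes in, the gap in the gas phase carries over to the conductor-like model of acetonitrile as it is, within 1.5 kcal/mol in eight cases of ten; a single barrier moves further, though by less than twice as much: 0.9 kcal/mol in the median against 0.7 kcal/mol; what is counted is what the change of medium does to a pair's gap, not the error of the continuum model. This pair's gap moves by 0.9 kcal/mol, within the allowance of 1.5 kcal/mol; too close to call in the gas phase, the pair's order is called in the conductor-like model of acetonitrile: the trifluoromethoxy member has the lower barrier.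

How often such an estimate holds was counted on some computed cases of the class; for further cases it may hold less often.

The gas-phase barriers are better taken from ωB97M-V/def2-TZVP, which on the same geometries gives 34.2 kcal/mol for the 3-chlorophenyl member and 33.2 kcal/mol for the trifluoromethoxy member.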